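The question is how the reaction `CC(=O)[CH:1]=[N+:9]=[N-:7].COC(OC)[C:2]#[CH:3]>>COC(OC)[C:2]1=[CH:3][C@H:1](C(C)=O)[N:9]=[N:7]1` runs along its path: how high its barrier is and where its transition state lies.

Two bonds have to be made, C1-C3 and N7-C2. Two drawn bonds change without being lost: C1-N9 drops to a single bond, and C3-C2 drops to a double bond. In the diazo compound `CC(=O)[CH:1]=[N+:9]=[N-:7]`, C1 carries a hydrogen and the acetyl group and is joined by a double bond to N9, which bears the formal positive charge; N7, at the end of the chain, bears the formal negative charge. In the alkyne `COC(OC)[C:2]#[CH:3]`, C3 carries a hydrogen, and C2 carries the carbon with the two methoxy groups. The new bonds link the two ends of the chain C1, N9, N7 to the two alkyne carbons, so a ring closes, running C1, N9, N7, C2, C3 and back to C1. The product holds a ring of five atoms. In it, C1 carries a hydrogen, the acetyl group, N9 and C3, and the double bond between the carbons is C3-C2.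

The step drawn here, read from left to right, is a 1,3-dipolar cycloaddition of a diazo compound to an alkyne.

Energies are given in electronic energy at B3LYP-D3(BJ)/def2-SVP in the gas phase and a barrier is counted from the complex of the two partners, unless something else is named. The charges are IAO charges and the bond orders are of Wiberg's kind, in the IAO basis. Along the path the bonds change in one stage.

The pairs to watch are C1 with C3 and N7 with C2. At 3% of the stretch of the path in which the bonds change, the electronic energy at B3LYP-D3(BJ)/def2-SVP in the gas phase is 12.6 kcal/mol above the complex of the two partners, with C1-C3 at 2.56 Å (bond order 0.07), N7-C2 at 2.54 Å (0.06).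

How high is the barrier? The calculation finds a barrier of 20.9 kcal/mol above the complex of the two partners, in electronic energy at B3LYP-D3(BJ)/def2-SVP in the gas phase. A further calculation on the same geometry gives a barrier of 22.3 kcal/mol above the complex of the two partners, in electronic energy at ωB97M-V/def2-TZVP//B3LYP-D3(BJ)/def2-SVP in the gas phase.

Where does the transition state lie? 34% of the stretch of the path in which the bonds change lies before the transition state.

How far have the bonds changed there? Judged by how far the bond changes have come at the transition state, 29% on average (under 40% early, over 60% late), the transition state is early; the per cent of the stretch says where it lies on the way, which is another measure. At this saddle point the reacting atoms form a ring of five atoms, and the structure is s-trans: the carbonyl group on C1 has its oxygen on the side of its bond to C1 away from the double bond C1-N9.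

Then look again at the atoms C1, C3, N7 and C2. At 51% of the stretch of the path in which the bonds change, the electronic energy at B3LYP-D3(BJ)/def2-SVP in the gas phase is 15.8 kcal/mol above the complex of the two partners, with C1-C3 at 1.99 Å (bond order 0.59), N7-C2 at 2.09 Å (0.50). From the point at 51% of that stretch the energy has 54.4 kcal/mol yet to fall to the minimum at the product end of the path. The step has a reaction energy of -38.6 kcal/mol between the minima at the two ends of the path, in electronic energy at B3LYP-D3(BJ)/def2-SVP in the gas phase.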